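I begin with what the forecaster could see. It had the two drawn structures, the bonds that change, the level and the medium. It had no number from any calculation. I put myself in the same seat and read the drawing: `C[C:2](=[C:8]=[O:5])[C@@:1]1(C)[NH:9][C@H:3]1C>>C[C:2]1=[C:1](C)[NH:9][C@@H:3](C)[C:8]1=[O:5]`.

The reactant is `C[C:2](=[C:8]=[O:5])[C@@:1]1(C)[NH:9][C@H:3]1C`. I see a three-membered ring made of C1, N9 and C3. C1 carries a methyl group and also C2. C2 carries a methyl group and is doubly bonded to C8, which is doubly bonded to O5. The product is `C[C:1]1=[C:2](C)[C:8](=[O:5])[C@H:3](C)[NH:9]1`, a five-membered ring of C1, C2, C8, C3 and N9. Two bonds change as drawn. C3-C1 breaks. C3-C8 forms. In the product C2 and C1 share the double bond, and C8 is a ring ketone carbon. The reacting atoms C3, C1, C2 and C8 make a ring of four at the transition state.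

Now the forecaster's reasoning. The forecaster pictured a shift of C3 from C1 to C8 in a single event. It reasoned that opening the small ring and trading the ketene for a conjugated aminoketone should leave the product much more stable than the reactant. It reasoned that the lone pair on N9 could feed into C1 while the old bond stretches. The forecaster thought that this help should bring the barrier down. It expected, all the same, that a real carbon-carbon bond would have to be stretched. It expected C3 to lie between its old and new partners, with the new contact the longer of the two. It guessed a central transition state.

Next, the saddle point itself. I ask for the two distances, and the calculation gives 1.98 Å for C3-C1 and 2.41 Å for C3-C8 at the transition state. Distances alone do not tell me how far each bond has changed. I need bond orders, and a convention goes with them: by bond order is meant the Wiberg bond order in the IAO basis, by charge the IAO charge, at B3LYP-D3(BJ)/def2-SVP on the data set's geometries. For the breaking bond the calculation gives a C3-C1 bond order of 0.49 at the transition state, and for the forming bond a C3-C8 bond order of 0.20. On how far each has come: C3-C1 has made 47% of its change in bond order, and C3-C8 has made 21% of its change in bond order. On the pair: the two forming and breaking bonds have made 34% of their change in bond order on average. I also look at the bond from nitrogen, where the calculation gives an N9-C1 bond order of 1.11. For C3 itself it gives a charge of -0.13 e on C3, and next to it a charge of 0.20 e on C1.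

Now the energies. A word on convention: what follows is electronic energy at B3LYP-D3/TZVP in the gas phase wherever nothing else is named, with each barrier counted from the reactant as the data set optimised it on its own. Bond orders and charges are ours, at B3LYP-D3(BJ)/def2-SVP on the geometries of the RGD1 data set; the energies are that set's own, at B3LYP-D3/TZVP; the set assigned the saddle point to this reaction with a trained classifier, and it reports no path followed from it at a DFT level. The data set lists this step in the opposite direction: the side told here as the reactant is the one that it lists as the product, and the barrier told here is counted from the data set's own energies of the saddle point and of that side. How high is the climb? The calculation gives a barrier in electronic energy at B3LYP-D3/TZVP in the gas phase (above the reactant as the data set optimised it on its own) that comes to 40.5 kcal/mol. Where does the product stand? The calculation gives a reaction energy in electronic energy at B3LYP-D3/TZVP in the gas phase (between the molecules of the two sides, each as the data set optimised it on its own) that comes to -45.0 kcal/mol. For the way back the calculation gives a reverse barrier in electronic energy at B3LYP-D3/TZVP in the gas phase (above the product as the data set optimised it on its own) that comes to 85.5 kcal/mol.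

I go through the items one by one. On the breaking bond: the blind forecast of 2.10 Å for C3-C1 at the transition state came out 0.12 Å too long, which counts as a hit. On the forming bond: the forecast of 2.25 Å for C3-C8 came out 0.16 Å too short. On the position of the saddle point: the blind forecast that the transition state would be central does not hold: the saddle point is early. On the barrier: the blind forecast of 28.0 kcal/mol for the barrier in electronic energy at B3LYP-D3/TZVP in the gas phase (above the reactant as the data set optimised it on its own) came out 12.5 kcal/mol too low.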